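Two bonds have to be made in `[CH2:7]=[N+:1]=[N-:4].Fc1cc(F)cc([C:2]#[N:5])c1>>Fc1cc(F)cc([C:2]2=[N:5][N:4]=[N:1][CH2:7]2)c1`, C7-C2 and N4-N5, and none has to be broken outright. As drawn, from left to right, this step is a 1,3-dipolar cycloaddition of a diazo compound to a nitrile. The left side has two molecules. The first, `[CH2:7]=[N+:1]=[N-:4]`, is diazomethane: its carbon, C7, bears two hydrogens and is double-bonded to N1, the nitrogen with the formal positive charge, and N1 is joined in turn to the terminal nitrogen N4, with the formal negative charge. The second, `[N:5]#[C:2]c1cc(F)cc(F)c1`, is a benzonitrile with a fluorine atom at each of the two positions meta to the cyano group; the cyano carbon C2 is attached to that aromatic ring and triple-bonded to N5, which bears no further substituent. The right side has one molecule, `Fc1cc(F)cc([C:2]2=[N:5][N:4]=[N:1][CH2:7]2)c1`, a five-membered ring of two carbons and three nitrogens, in the sequence C2, N5, N4, N1, C7, with no formal charge on any atom. C7-N1 drops to a single bond, which leaves C7 as the ring's methylene carbon, bonded to both N1 and C2. C2-N5, drawn triple on the left, drops to a double bond. The ring's second double bond lies between N4 and N1. The comparison is of electronic energies in the gas phase; each reaction energy is taken between the separate, relaxed molecules of the two sides; the geometries come from B3LYP-D3(BJ)/def2-SVP and stay the same at both levels. This step's reaction energy reads -9.8 kcal/mol at B3LYP/def2-SVP and -14.7 kcal/mol at B3LYP-D3(BJ)/def2-SVP: the reaction energy shifts by -4.9 kcal/mol. Within the class, over 63 counted steps, the median shift is -6.5 kcal/mol and eight of ten fall between -8.5 kcal/mol and -5.0 kcal/mol; among those counted, this step lies over that span. For a further step in this class, the class's rule gives that step's reaction energy at B3LYP-D3(BJ)/def2-SVP as the one at B3LYP/def2-SVP less 6.5 kcal/mol, with a margin of 2.0 kcal/mol, that span's farthest reach from its median; it is the shift's spread that the margin measures: how near either level comes to the true value is another matter. Applied to this step, the rule turns -9.8 kcal/mol into -16.3 kcal/mol (less 6.5 kcal/mol); at B3LYP-D3(BJ)/def2-SVP the calculation gives -14.7 kcal/mol, 1.6 kcal/mol away, inside the margin; a step beyond the span's end nearer the median can still lie inside the margin, which is the span's longer side.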